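`[CH:2]#[N+:1][NH-:4].COc1ccccc1C[C:8]#[CH:3]`

Hydrogen is the one substituent at C2, N4 and C3, and a methylene group bearing an ortho-methoxyphenyl ring sits on C8, as the drawing shows: `[CH:2]#[N+:1][NH-:4].COc1ccccc1C[C:8]#[CH:3]>>COc1ccccc1C[c:8]1[nH:4][n:1][cH:2][cH:3]1`. As drawn, from left to right, this step is a 1,3-dipolar cycloaddition of a nitrile imine to an alkyne. The nitrile imine is a chain of three atoms, C2, N1 and N4, with a triple bond between C2 and N1, the formal positive charge on N1 and the formal negative charge on N4. The alkyne has its triple bond between C3 and C8, with C3 at the terminus. Two bonds form: C2-C3 joins the carbon end of the nitrile imine to the terminal alkyne carbon, and N4-C8 joins the nitrogen end to the substituted alkyne carbon. In a Kekulé drawing of the product, C2-N1 drops to a double bond and C3-C8 drops to a double bond. The product is a neutral ring of five atoms in the sequence C8, N4, N1, C2, C3, with the methylene substituent on C8 beside the hydrogen on N4. The structures are the gas-phase ones throughout, and a solvent model is laid on them in single-point calculations; every barrier here is an electronic energy at B3LYP-D3(BJ)/def2-SVP; a barrier is counted from the separated molecules. For this step the calculation gives a barrier of 4.8 kcal/mol in the gas phase and of 6.4 kcal/mol in a conductor-like polarizable continuum model of toluene; that makes a shift of +1.6 kcal/mol. Among the steps counted for the class, 341 in all, eight of ten shifts lie from +0.8 kcal/mol to +1.7 kcal/mol, around a median of +1.2 kcal/mol; this step belongs to those counted and lies within that span. Where a further step of this class comes in, the barrier in the gas phase plus 1.2 kcal/mol serves as the estimate of the one in the conductor-like model of toluene, in most cases within 0.5 kcal/mol (so far does the span reach from its median); that margin is on the change of medium alone. Worked through for this step, 4.8 kcal/mol plus 1.2 kcal/mol equals 6.0 kcal/mol; the calculation in the conductor-like model of toluene gives 6.4 kcal/mol, a distance of 0.4 kcal/mol, inside the margin; the barrier in the gas phase, left as it is, lies 1.6 kcal/mol from the value computed in the conductor-like model of toluene.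

How often such an estimate holds was counted on some computed cases of the class; for further cases it may hold less often.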